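Here is my step, `COC(=O)[C:2]1=[C:7](CC#N)[CH2:3][O:6][C:5](=O)[CH2:8]1>>COC(=O)[C:2]([C:7](CC#N)=[CH2:3])=[CH2:8].O=[C:5]=[O:6]`: which bonds change, and how high is the climb?

Let us read the drawing together. The ring as drawn has six atoms. The methyl ester group stands on C2 and the cyanomethyl group on C7, and these two carbons share the ring double bond. C3 is a methylene carbon between C7 and the ring oxygen O6. C8 is a methylene carbon between C2 and the carbonyl carbon C5. Two bonds break, C3-O6 and C8-C5. C2-C7 drops to a single bond, C8-C2 and C7-C3 each rise to a double bond, and O6-C5 rises to a double bond.

As drawn, from left to right, this step is a retro-hetero-Diels-Alder loss of carbon dioxide from a 3,6-dihydro-2-pyranone to a diene.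

From the structures alone, a forecaster reasoned like this. Six electrons would move in a cycle, so the forecaster expected a single transition state with no intermediate. The forecaster reasoned that two sigma bonds must stretch before the forming diene and the stable carbon dioxide pay back the energy. The forecaster judged that neither the ester group nor the cyanomethyl group would lower the barrier dramatically. The forecaster inferred a figure for the barrier from these points. The forecaster judged C3-O6 to be the weaker, polar bond. C3-O6 should therefore stretch further at the transition state, and C8-C5 should lag. The forecaster reasoned that both bonds must stretch and the diene largely form before the energy turns over. The transition state should then sit roughly midway, neither clearly early nor late.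

Now we walk along the path. For the energies we need one convention: barriers are counted from the minimum at the reactant end of the path; unless something else is named they are given in electronic energy, in the gas phase, at B3LYP-D3(BJ)/def2-SVP. One more convention: by bond order is meant the Wiberg bond order in the IAO basis.

Watch C8-C5 and C3-O6: 2% into the stretch of the path in which the bonds change, the electronic energy at B3LYP-D3(BJ)/def2-SVP in the gas phase stands at 14.1 kcal/mol above the minimum at the reactant end of the path; C8-C5 is 1.53 Å long (bond order 0.94), C3-O6 is 1.58 Å long (0.87).

Where does the transition state lie? The transition state comes at 52% of the stretch of the path in which the bonds change. The blind forecast that the transition state would be central holds: the two breaking bonds have made 54% of their change in bond order at the transition state, on average: by that measure (under 40% early, over 60% late) it is central; where it lies on the way, in per cent of the stretch, is another measure.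

How high is the crest? The calculation gives a barrier of 48.9 kcal/mol in electronic energy above the minimum at the reactant end of the path at ωB97M-V/def2-TZVP//B3LYP-D3(BJ)/def2-SVP in the gas phase. The path's own profile has a barrier of 44.0 kcal/mol in electronic energy above the minimum at the reactant end of the path at B3LYP-D3(BJ)/def2-SVP in the gas phase. The blind forecast of 43.0 kcal/mol for the barrier in electronic energy above the minimum at the reactant end of the path at B3LYP-D3(BJ)/def2-SVP in the gas phase came out 1.0 kcal/mol too low, which counts as a hit.

Do the two bonds change together or one after the other? C3-O6 is half changed at 42% of the stretch of the path in which the bonds change, while C8-C5 is half changed at 58% of that stretch. As for the sequence, the blind forecast that C3-O6 would change before C8-C5 along the path holds: along the path C8-C5 lags behind C3-O6. The forecast that the path would run in one stage holds: the path has a single stage.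

Look once more at C8-C5 and C3-O6: 73% into the stretch of the path in which the bonds change, the electronic energy at B3LYP-D3(BJ)/def2-SVP in the gas phase stands at 36.6 kcal/mol above the minimum at the reactant end of the path; C8-C5 is 2.03 Å long (bond order 0.28), C3-O6 is 2.27 Å long (0.10).

At 73% of that stretch the path is not yet at its end: the energy there lies 37.5 kcal/mol above the minimum at the product end of the path. The step as a whole has a reaction energy in electronic energy between the minima at the two ends of the path at B3LYP-D3(BJ)/def2-SVP in the gas phase that comes to -0.9 kcal/mol.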